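What sits on the reacting atoms? The reaction as drawn is `C[C:4]#[N+:8][S-:2].COC(=O)O[CH:1]=[C:9](C)C>>COC(=O)O[C@@H:1]1[C:4](C)=[N:8][S:2][C:9]1(C)C`. On the alkene, C1 bears one hydrogen and the oxygen of the methyl carbonate group, while C9 bears two methyl groups. On the dipole, C4 bears one methyl group and is joined to N8, and N8 is joined to the terminal sulfur S2.

As drawn, from left to right, this step is a 1,3-dipolar cycloaddition of a nitrile sulfide to an alkene.

What has to change? C4-C1 forms and S2-C9 forms. C1-C9 drops to a single bond, and C4-N8 is drawn triple on the left and double on the right. The product carries a five-membered ring of C1, C4, N8, S2 and C9.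

What should the climb cost, judged from the drawing alone? The forecaster reasoned that a nitrile sulfide is an intrinsically reactive dipole. It expected the two methyl groups on C9 to add a cost, since the sulfur would have to approach over them. The forecaster judged that the dipole's reactivity should outweigh that cost. And what should the step release? The forecaster reasoned that two new sigma bonds replace two pi bonds. It reasoned that the dipole is a high-energy species with a weak nitrogen-sulfur linkage. The forecaster thought the new carbon-sulfur bond weaker than a carbon-oxygen bond, and it expected this to temper the release.

What exactly is being counted? Throughout, energies are given in electronic energy at ωB97M-V/def2-TZVP//B3LYP-D3(BJ)/def2-SVP in the gas phase, unless something else is named, and a barrier is counted from the separated molecules. How high, then, is the saddle point? The calculation gives a 13.5 kcal/mol barrier in electronic energy above the separated molecules at ωB97M-V/def2-TZVP//B3LYP-D3(BJ)/def2-SVP in the gas phase. The blind forecast of 12.0 kcal/mol for the barrier in electronic energy above the separated molecules at ωB97M-V/def2-TZVP//B3LYP-D3(BJ)/def2-SVP in the gas phase was 1.5 kcal/mol too low, which counts as a hit.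

Where else can the count begin? The same saddle point carries a 21.6 kcal/mol barrier in electronic energy above the complex of the two partners at ωB97M-V/def2-TZVP//B3LYP-D3(BJ)/def2-SVP in the gas phase. How far apart do the two zeros lie? Counted from the complex of the two partners the barrier in electronic energy at B3LYP-D3(BJ)/def2-SVP in the gas phase is 10.3 kcal/mol higher than counted from the separated molecules. Keep basis-set superposition in mind: with a double-zeta basis, partners that sit close use each other's basis functions, so the complex and the saddle point both come out a few kcal/mol too low relative to the separated molecules.

Now keep the geometries and change the level: what then? On the geometries optimised at B3LYP-D3(BJ)/def2-SVP, the saddle point's and those of the minima on both sides, the barrier in electronic energy above the separated molecules in the gas phase comes to 8.1 kcal/mol at B3LYP-D3(BJ)/def2-SVP, 13.4 kcal/mol at M06-2X/6-311+G(d,p), 13.2 kcal/mol at M06-2X/6-31G(d), 12.8 kcal/mol at ωB97X-D/def2-SVP and 13.5 kcal/mol at ωB97M-V/def2-TZVP. Set against the level that made the geometries, how large is each shift? In electronic energy in the gas phase, the change from B3LYP-D3(BJ)/def2-SVP to M06-2X/6-311+G(d,p)//B3LYP-D3(BJ)/def2-SVP raises the barrier, counted from the separated molecules, by 5.3 kcal/mol. Likewise, in electronic energy in the gas phase, the change from B3LYP-D3(BJ)/def2-SVP to M06-2X/6-31G(d)//B3LYP-D3(BJ)/def2-SVP raises the barrier, counted from the separated molecules, by 5.1 kcal/mol. And in electronic energy in the gas phase, the change from B3LYP-D3(BJ)/def2-SVP to ωB97X-D/def2-SVP//B3LYP-D3(BJ)/def2-SVP raises the barrier, counted from the separated molecules, by 4.7 kcal/mol.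

Where does the step lead? The step shows a reaction energy of -39.4 kcal/mol in electronic energy between the minima at the two ends of the path at ωB97M-V/def2-TZVP//B3LYP-D3(BJ)/def2-SVP in the gas phase. The path also has a reaction energy of -29.8 kcal/mol in electronic energy between the minima at the two ends of the path at B3LYP-D3(BJ)/def2-SVP in the gas phase. The two sides show a reaction energy of -48.3 kcal/mol in electronic energy between the separate, relaxed molecules of the two sides at ωB97M-V/def2-TZVP//B3LYP-D3(BJ)/def2-SVP in the gas phase. The blind forecast of -48.0 kcal/mol for the reaction energy in electronic energy between the separate, relaxed molecules of the two sides at ωB97M-V/def2-TZVP//B3LYP-D3(BJ)/def2-SVP in the gas phase was 0.3 kcal/mol too high, which counts as a hit.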